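Notes on one step, to reread later: `N(=C\c1c(cccc1)[CH:2]=[O:9])/Nc1nc(-c2ccccc2)cs1.C1(N([C:3]N(C=1C)C)C)C.CO>>c1cccc(c1)-c1csc(n1)N/N=C/c1ccccc1[C@@H:2]([c:3]1n(c(c([n+]1C)C)C)C)[O-:9].CO`

C2 is the aldehyde carbon of the substrate: it carries O9 and a hydrogen and sits on a benzene ring. The neighbouring ring carbon bears a hydrazone chain that ends in a thiazole with a phenyl group on it. C3 is the carbene carbon of the tetramethylimidazolylidene, flanked by two ring nitrogens, each with a methyl group. The methanol is drawn the same on both sides. The drawing shows an addition of an N-heterocyclic carbene to an aldehyde, with methanol beside the oxygen.

Comparing the two sides: C2-C3 is a new bond, and O9-C2 falls to a single bond. In the product O9 has a formal negative charge and a ring nitrogen of the former carbene has a formal positive charge, while C2 bears a hydrogen, O9, the benzene ring and C3. Two questions for the transition state: how long is the forming C2-C3 there, and how much of the double bond in O9-C2 is left?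

A note on terms: the Wiberg bond orders were computed with GFN2-xTB. The optimised transition state has C2-C3 of length 2.12 Å at the saddle and a C2-C3 bond order of 0.35. On the carbonyl side, the same structure has an O9-C2 bond order of 1.59. For scale, the calculation shows C2-C3 of length 1.53 Å at the path's product end.

That leaves the energies: how high is the barrier, and where does the step end? Convention for these notes: barriers count from the starting minimum, in gas-phase electronic energy; at the reactant end the molecules lie together as one complex. OrbMol v2 (a neural network potential) yielded geometries and energies. The potential approximates ωB97M-V with def2-TZVPD. A small network taught on like steps at the potential's target DFT level corrected each electronic energy. The computation returns an activation barrier of 3.6 kcal/mol. For the whole step, the computed result is a reaction energy of -10.3 kcal/mol from the first minimum to the last, with the products still together as one complex. The start is one located arrangement of the partners, in one conformer, which need not be the lowest. Not drawn is a hydrogen bond at all three points, from a hydroxyl hydrogen of the methanol to O9.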